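Look at what the forecaster had in front of it, and at what it lacked. It saw the structures, the bonds that change, the level and the medium, and it saw no number of the calculation. You now sit in the same seat. Here is the reaction as drawn: `CC(=O)c1ccc([C:6]2=[CH:8][C@@H:7]3O[C@H:2]2[CH:1]=[CH:4]3)cc1>>CC(=O)c1ccc([C:6]#[CH:8])cc1.o1[cH:7][cH:4][cH:1][cH:2]1`.

What can you read off it? On the left, C2 and C7 are the two bridgehead carbons, linked through the ring oxygen. C1 and C4 share one double bond, and C6 and C8 share another. C6 carries the aryl ring with its acetyl group, while C8 carries only hydrogen. C2-C6 and C7-C8 break, and C6-C8 ends as a triple bond. In the ring, C7-C4 and C1-C2 rise to double bonds, and C4-C1 drops to a single bond. The step drawn here, read from left to right, is a retro-Diels-Alder loss of an alkyne from a 7-oxanorbornadiene to a furan.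

What would you expect from that? The forecaster expected a strongly exothermic step, with the furan ring and the conjugated alkyne as the gain. With so much released, the transition state should come early. Both breaking bonds should be stretched only moderately. The two should also differ: the forecaster reasoned that the aryl group on C6 would ease the loss of C2-C6, and that this bond should be stretched beyond C7-C8. And how high should the climb be? The forecaster argued that an oxygen bridge should make this loss easier than in an all-carbon analogue. It reasoned that the furan ring would already be felt at the transition state, and that the aryl group would lower the cost further. The forecaster concluded with one firm figure for the barrier.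

Now leave the forecast and go to the geometry. Take C7-C8. The optimised structures have C7-C8 measuring 1.54 Å at the reactant end of the path and C7-C8 measuring 1.89 Å at the transition state. The forecast of 2.14 Å for C7-C8 was 0.25 Å too long.

And the bond on the aryl side? Here you find C2-C6 measuring 1.56 Å at the reactant end of the path and C2-C6 measuring 2.46 Å at the transition state. The forecast of 2.24 Å for C2-C6 was 0.22 Å too short. C2-C6 at the transition state, 2.46 Å, is longer than C7-C8, 1.89 Å.

How far has each bond come? By bond order is meant the Wiberg bond order in the IAO basis, by charge the IAO charge, at B3LYP-D3(BJ)/def2-SVP. The saddle point carries a bond order of 0.55 for C7-C8 at the transition state and a bond order of 0.25 for C2-C6. On the alkyne side stands a bond order of 2.31 for C6-C8. In the ring that becomes the furan you read a bond order of 1.23 for C7-C4, a bond order of 1.36 for C1-C2 and a bond order of 1.53 for C4-C1. What does that come to as progress? C7-C8 has made 44% of its change in bond order, and C2-C6 has made 73% of its change in bond order. At the transition state, C2-C6 is further along than C7-C8, with a synchronicity of 0.75 at the transition state. The path runs in one stage. The two breaking bonds have made 59% of their change in bond order on average at the transition state. The blind forecast that the transition state would be early does not hold: this is a central transition state.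

That leaves the energies. The level is ωB97M-V/def2-TZVP//B3LYP-D3(BJ)/def2-SVP in the gas phase and the energies are given in electronic energy, unless something else is named; a barrier is counted from the minimum at the reactant end of the path. For the balance of the step, the calculation arrives at a reaction energy in electronic energy between the minima at the two ends of the path at ωB97M-V/def2-TZVP//B3LYP-D3(BJ)/def2-SVP in the gas phase that comes to 8.7 kcal/mol. The blind forecast of a strongly exothermic step does not hold at this level: between these minima the step is uphill. And the climb itself? There you get a barrier in electronic energy above the minimum at the reactant end of the path at ωB97M-V/def2-TZVP//B3LYP-D3(BJ)/def2-SVP in the gas phase that comes to 42.0 kcal/mol. The blind forecast of 27.0 kcal/mol for the barrier in electronic energy above the minimum at the reactant end of the path at ωB97M-V/def2-TZVP//B3LYP-D3(BJ)/def2-SVP in the gas phase was 15.0 kcal/mol too low.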